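One bond has to be made and one has to be broken in `C/[CH:1]=[CH:2]/[CH2:4][O:8]/[CH:9]=[CH:3]/C1CCC1>>C[C@@H:1]([CH:2]=[CH2:4])[C@H:3](C1CCC1)[CH:9]=[O:8]`: C3-C1 is the new bond and O8-C4 breaks. I read the starting material as a chain. C1 carries the methyl group and is double-bonded to C2. C2 is joined to the methylene carbon C4, C4 to the ether oxygen O8, and O8 to C9. C9 is double-bonded to C3, and C3 carries the cyclobutane ring. Both double bonds are drawn trans. So six atoms run in sequence, C1, C2, C4, O8, C9 and C3, and the two carbons at the ends of that stretch are the ones that get joined.

Now the bookkeeping, as I would push arrows on a notepad. C3-C1 forms between the two alkene ends. C2-C1 drops to a single bond, and C3-C9 drops to a single bond. O8-C4 breaks. C4-C2 rises to a double bond, and C9-O8 rises to a double bond. What comes out has a new vinyl group on C1, with C4 as its methylene end, and an aldehyde at C9, with O8 as its carbonyl oxygen.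

In the starting material, O8 is what holds the butenyl part and the cyclobutyl-bearing part together. In the product a carbon-carbon link, C3-C1, holds them. Every atom of the starting material is still there, so an ether goes in and an isomeric aldehyde comes out. Neither side carries a formal charge, and one molecule stands on each side of the equation. The four-membered ring on C3 and the methyl group on C1 keep all their own bonds. The product has two neighbouring stereocentres. C1 bears hydrogen, the methyl group, the vinyl group and C3, while C3 bears hydrogen, the cyclobutane ring, C9 and C1.

At the saddle point the reacting atoms form a ring of six atoms, in a boat shape. How high is the barrier on the way to that boat?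

Energies are electronic, at B3LYP-D3(BJ)/def2-SVP; the barrier is counted from the minimum at the reactant end of the path; each number in a solvent rests on single points at the gas-phase geometries and is set against the gas phase; 0.5 kcal/mol or less counts as about the same. For this rearrangement the calculation finds a barrier of 30.5 kcal/mol in the gas phase. In the conductor-like model acetonitrile lowers the barrier by 1.8 kcal/mol and toluene lowers it by 0.9 kcal/mol. In SMD acetonitrile lowers the barrier by 0.9 kcal/mol and toluene lowers it by 0.2 kcal/mol: the second counts as about the same as in the gas phase. Between the conductor-like model and SMD the barrier differs most for acetonitrile: by 0.9 kcal/mol, SMD's being the higher. The charges are IAO charges. The labelled atoms are the six chain atoms C1, C2, C4, O8, C9 and C3: at them C3-C1 forms, O8-C4 breaks, C9-O8 and C4-C2 rise to double bonds, and C3-C9 and C2-C1 drop to single bonds. At the transition state the labelled atoms bear 0.19 e more charge, signs aside, than at the reactant end of the path. Of every 100 steps computed alike whose labelled atoms bear over 0.10 e more charge, signs aside, at the transition state, acetonitrile in the conductor-like model lowers the barrier in 73, leaves it about the same in 20 and raises it in 7: this step is one of the 73 with the lower barrier; in SMD acetonitrile lowers this step's barrier.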